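`CC(C)O[C:6]1=[CH:9][CH:3]=[C:10](C)[CH2:4][S:5](=O)(=O)[CH2:8]1>>CC(C)O[C:6](/[CH:9]=[CH:3]\[C:10](C)=[CH2:4])=[CH2:8].O=[S:5]=O`

`C[C:10]1=[CH:3][CH:9]=[C:6](c2cc(F)cc(F)c2)[CH2:8][S:5](=O)(=O)[CH2:4]1>>C[C:10](/[CH:3]=[CH:9]\[C:6](c1cc(F)cc(F)c1)=[CH2:8])=[CH2:4].O=[S:5]=O`

The two reactions drawn here belong to one class: read from left to right, each is a cheletropic loss of sulfur dioxide from a 2,7-dihydrothiepine 1,1-dioxide to a hexa-1,3,5-triene whose middle double bond is cis along the chain.

Shared by both reactions: a seven-membered ring of S5, C4, C10, C3, C9, C6 and C8, with two oxygens on sulfur, a methyl group on C10, and ring double bonds C6-C9 and C3-C10. S5 sits between the two methylene carbons, C4 and C8. The bond changes are shared as well. C8-S5 and C4-S5 break, and those are the two bonds holding sulfur in the ring. No bond forms between atoms that were unconnected. Along the carbons, C6-C9 and C3-C10 each drop to a single bond, while C8-C6, C9-C3 and C10-C4 each rise to a double bond. The ring opens into a six-carbon chain running C8, C6, C9, C3, C10, C4, with the two methylene carbons as its ends.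

The one group that differs stands on C6. In the isopropoxy member, C6 carries an oxygen, and that oxygen carries an isopropyl group. In the 3,5-difluorophenyl member, C6 carries a carbon of a phenyl ring with two fluorines on it. C6 has no bond to sulfur: it is bonded to C8, an atom that loses its bond to S5, and it lies two bonds from sulfur. Each member gives sulfur dioxide and an open triene, with its own group still on C6 and the methyl group still on C10.

Two barriers that lie 1.0 kcal/mol or less apart count as too close to call; no structure is optimised anew for either level: the geometries are those of B3LYP-D3(BJ)/def2-SVP; both members' barriers are counted from the reactant at its lowest located minimum; electronic energy and the gas phase apply to every barrier here.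

The isopropoxy member's barrier stands at 18.6 kcal/mol and the 3,5-difluorophenyl member's at 22.7 kcal/mol at B3LYP-D3(BJ)/def2-SVP; the isopropoxy member's is the lower by 4.1 kcal/mol.

The barriers at ωB97M-V/def2-TZVP are 36.5 kcal/mol for the isopropoxy member and 38.5 kcal/mol for the 3,5-difluorophenyl member: the two lie 2.0 kcal/mol apart, and the isopropoxy member has the lower barrier.

The barriers move by +17.9 kcal/mol for the isopropoxy member and by +15.8 kcal/mol for the 3,5-difluorophenyl member between B3LYP-D3(BJ)/def2-SVP and ωB97M-V/def2-TZVP; the 3,5-difluorophenyl member's barrier less the isopropoxy member's makes a gap of +4.1 kcal/mol before the change and of +2.0 kcal/mol after, a move of 2.1 kcal/mol.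

Over 128 counted pairs, made of 92 reactions of this class, the same change of level moves a barrier by 17.0 kcal/mol in the median and a pair's gap by 0.4 kcal/mol, sizes without sign; eight of ten gaps move by 0.6 kcal/mol or less; the order that is called at B3LYP-D3(BJ)/def2-SVP, in 67 pairs, stands at ωB97M-V/def2-TZVP in 59, is turned round in none and is too close to call in 8; this pair is among those counted.

Turning to a further pair of the class, the gap at ωB97M-V/def2-TZVP is estimated as the gap at B3LYP-D3(BJ)/def2-SVP, plus or minus 0.6 kcal/mol in eight cases of ten; a single barrier is another matter: its median move, 17.0 kcal/mol, is at least twice the gap's, 0.4 kcal/mol; these numbers are on the change of level alone, not on how true either level is.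

The gap of this pair moves by 2.1 kcal/mol, which lies beyond the 0.6 kcal/mol that covers eight cases of ten; the order of the two holds, with the isopropoxy member the lower at B3LYP-D3(BJ)/def2-SVP as at ωB97M-V/def2-TZVP.

How often such an estimate holds was counted on some computed cases of the class; for further cases it may hold less often.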